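Start with the drawing of `CCC/C(C)=[C:4]1\[CH2:9][C:5](=O)[O:6]1` and the groups at its reacting atoms. C4 is a ring carbon with no hydrogen, and it carries an exocyclic double bond to an unlabelled alkene carbon that bears a methyl group and a propyl chain. C9 is a methylene, the one labelled atom with hydrogens on it, and it stands between C4 and C5. C5 is the carbonyl carbon of the lactone and holds its exocyclic oxygen. O6 is the ring oxygen, joined to C5 on one side and to C4 on the other. So the ring has four members: C4, C9, C5 and O6.

The step as drawn: `CCC/C(C)=[C:4]1\[CH2:9][C:5](=O)[O:6]1>>CCCC(C)=[C:4]=[O:6].O=[C:5]=[CH2:9]`. As drawn, from left to right, this step is a [2+2] cycloreversion of a 4-alkylidene beta-lactone to two ketenes.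

C9-C4 breaks and C5-O6 breaks. These two bonds share no atom, so the ring comes apart into two fragments. The other two ring bonds stay: C9-C5 rises to a double bond, and O6-C4 rises to a double bond. C4 keeps its double bond to the alkene carbon and now has O6 as a second double-bond partner, which gives `CCCC(C)=C=O`, with the methyl group and the propyl chain on its terminal carbon. C5 keeps its carbonyl oxygen and now has C9 as a double-bond partner, and C9 keeps its two hydrogens, which gives `C=C=O`. The atoms balance: eight carbons and two oxygens on the left, six carbons and one oxygen in one ketene, two carbons and one oxygen in the other.

Gas phase, electronic energies, barriers from the reactant at its lowest located minimum; the geometries come from B3LYP-D3(BJ)/def2-SVP. 54.2 kcal/mol at M06-2X/def2-TZVP, 54.8 kcal/mol at ωB97M-V/def2-TZVP: this step's barrier moves by +0.6 kcal/mol between the two. Of its class 54 steps are computed alike: for them that move has a median of +0.5 kcal/mol, and eight of ten lie between +0.1 kcal/mol and +1.0 kcal/mol: this step lies inside that span. A small median move, +0.5 kcal/mol: what counts on a next step of this class computed alike is the allowance, 0.5 kcal/mol around the barrier at M06-2X/def2-TZVP with the median added: it held in eight of ten or more of these steps. For this step too the sum came within the allowance: 54.7 kcal/mol, 0.1 kcal/mol from its barrier at ωB97M-V/def2-TZVP; taken as it is, the barrier at M06-2X/def2-TZVP misses that at ωB97M-V/def2-TZVP by 0.6 kcal/mol; this step is one of the 54 steps counted.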